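The oxime `C/[CH:4]=[N:9]/O` carries a methyl group and a hydrogen on C4, and a hydroxyl group on N9; a double bond joins C4 and N9. The primary amine `C[CH2:3][CH2:6][NH2:2]` is an unbranched chain of three carbons. Its end methyl group sits on C3, C3 is bonded to C6, and C6 is bonded to N2, which bears H2 and a second hydrogen. C3 and C6 each bear two hydrogens. Both molecules are drawn with no formal charge.

The step as drawn is `C/[CH:4]=[N:9]/O.C[CH2:3][CH2:6][NH2:2]>>[NH:2]=[CH2:6].C[CH:4]([NH:9]O)[CH2:3]C`.

Steps of two public data sets, computed anew, with the same pattern of forming, breaking and order-changing bonds between the same elements make up its class.

Which bonds change, and between which atoms? Two bonds form and two break. C3-C4 forms and joins the amine's carbon chain to the oxime carbon. H2-N9 forms and places the amine hydrogen on the oxime nitrogen. C6-C3 breaks, and this cuts the amine's chain between its two methylene carbons. N2-H2 breaks, and this takes H2 from the amine nitrogen. Two further bonds change their order: C6-N2 rises to a double bond, and C4-N9 drops to a single bond.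

How are the reacting atoms linked to one another? Going round, C3 leads to C4, C4 to N9, N9 to H2, H2 to N2, N2 to C6, and C6 back to C3. At the saddle point these reacting atoms form a ring of six atoms.

What does each reacting atom bear in the products? One product is methanimine, where C6 has two hydrogens and N2 has one. The other is a substituted hydroxylamine: C4 now bears an ethyl group through C3, along with its methyl group and hydrogen, and N9 bears the former H2 beside its hydroxyl group.

Geometries from B3LYP-D3(BJ)/def2-SVP; on them electronic energies in the gas phase, barriers from the separated molecules.

81.0 kcal/mol at B3LYP/def2-SVP, 72.9 kcal/mol at B3LYP-D3(BJ)/def2-SVP: this step's barrier moves by -8.1 kcal/mol between the two. For that change the class's median is -7.2 kcal/mol over 88 steps computed alike; eight of ten lie between -8.4 kcal/mol and -5.7 kcal/mol; this step lies inside that span. For a next step of this class computed alike: add the class's median to the barrier at B3LYP/def2-SVP and allow for 1.5 kcal/mol: in eight of ten or more of these steps the sum lay that near the barrier at B3LYP-D3(BJ)/def2-SVP. For this step too the sum came within the allowance: 73.8 kcal/mol, 0.9 kcal/mol from its barrier at B3LYP-D3(BJ)/def2-SVP; with nothing added the two barriers lie 8.1 kcal/mol apart; this step is one of the 88 steps counted.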